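Exam question: describe the course of the step `[CH2:9]=[NH+:2][CH2-:5].Clc1cccc(C[C:6]#[CH:7])c1>>Clc1cccc(C[C:6]2=[CH:7][CH2:9][NH:2][CH2:5]2)c1` from the reactant end of its path to the product end.

The step drawn here, read from left to right, is a 1,3-dipolar cycloaddition of an azomethine ylide to an alkyne.

At the reactant end stand two species. One is `[CH2:9]=[NH+:2][CH2-:5]`, a chain of three heavy atoms: C9 is doubly bonded to N2, N2 bears a hydrogen and the positive charge, and C5, singly bonded to N2, bears the negative charge. The other is `Clc1cccc(C[C:6]#[CH:7])c1`, in which C6 and C7 share a triple bond; C7 carries a hydrogen, and C6 carries a methylene group that links it to a benzene ring with a chlorine atom.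

The product is `Clc1cccc(C[C:6]2=[CH:7][CH2:9][NH:2][CH2:5]2)c1`. Reading the two sides against each other, two bonds form: C9-C7 and C5-C6. These close a five-membered ring of C9, N2, C5, C6 and C7. C9-N2 drops to a single bond, and C6 and C7 stand joined by a double bond in the new ring. In the product N2 and C5 bear no formal charge. The benzene ring and its chlorine atom are drawn alike on both sides.

Energies and bond orders come next, and their terms need fixing. Here energies are given in electronic energy at B3LYP-D3(BJ)/def2-SVP in the gas phase, unless something else is named, and a barrier is counted from the complex of the two partners. Also, the bond orders are of Wiberg's kind, in the IAO basis.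

The atoms to watch are the pairs C9 with C7 and C5 with C6: once 3% of the stretch of the path in which the bonds change lies behind, the electronic energy at B3LYP-D3(BJ)/def2-SVP in the gas phase has come to 3.5 kcal/mol above the complex of the two partners; C9-C7 measures 2.84 Å (bond order 0.06), C5-C6 measures 2.85 Å (0.06).

How high is the barrier? The calculation gives a barrier in electronic energy above the complex of the two partners at B3LYP-D3(BJ)/def2-SVP in the gas phase that comes to 6.0 kcal/mol. Beside it stands a barrier in electronic energy above the complex of the two partners at ωB97M-V/def2-TZVP//B3LYP-D3(BJ)/def2-SVP in the gas phase that comes to 5.7 kcal/mol.

Where on the path does the transition state lie? In the calculation, the transition state comes at 30% of the stretch of the path in which the bonds change. Judged by how far the bond changes have come at the transition state, 20% on average (under 40% early, over 60% late), the transition state is early; the per cent of the stretch says where it lies on the way, which is another measure.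

Which of C9-C7 and C5-C6 has come further at the transition state? At the transition state, C9-C7 and C5-C6 are about equally far along.

Do the two bonds change together or one after the other? Along the path C9-C7 and C5-C6 change together. In the calculation, the path runs in one stage.

Look again at C9-C7 and C5-C6: once 75% of the stretch of the path in which the bonds change lies behind, the electronic energy at B3LYP-D3(BJ)/def2-SVP in the gas phase has come to 30.2 kcal/mol below the complex of the two partners; C9-C7 measures 1.94 Å (bond order 0.80), C5-C6 measures 1.90 Å (0.80).

The path goes on beyond the point at 75% of that stretch: the energy there is still 45.9 kcal/mol above the minimum at the product end of the path. The calculation gives a -76.1 kcal/mol reaction energy in electronic energy between the minima at the two ends of the path at B3LYP-D3(BJ)/def2-SVP in the gas phase.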